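Which bonds must the step `C/[N:8]=[N+:9](\C)[N-:7]C.COC(=O)[CH:6]=[CH2:5]>>COC(=O)[C@@H:6]1[N:7](C)[N:9](C)[N:8](C)[CH2:5]1` make and break, and what does this step say about a further step of its class? The step drawn here, read from left to right, is a 1,3-dipolar cycloaddition of an azimine to an alkene. N8-C5 and N7-C6 have to be made, and both are new on the product side. No link between two atoms is gone there: N8-N9 drops to a single bond, and C5-C6 drops to a single bond. On the left stands the azimine, an open chain of three nitrogens in the order N8, N9, N7. N8 is doubly bonded to N9, N9 bears the formal positive charge, N7 bears the formal negative charge, and each of the three nitrogens carries one methyl group. Its partner is methyl acrylate: C5 is the methylene end of the alkene, and C6 is the alkene carbon with one hydrogen and the methoxycarbonyl group. On the right stands one neutral molecule, a saturated five-membered ring of C6, N7, N9, N8 and C5, with no formal charge on any atom. Each ring nitrogen is bonded to three atoms, C5 is a ring methylene, and C6 is a stereocentre drawn in one configuration, with its hydrogen and methoxycarbonyl group. Only the level of the energy changes: the geometries are those of B3LYP-D3(BJ)/def2-SVP; each reaction energy is taken between the separate, relaxed molecules of the two sides; electronic energies in the gas phase are used throughout. The reaction energy of this step is -31.5 kcal/mol at B3LYP-D3(BJ)/def2-SVP, -34.4 kcal/mol at ωB97M-V/def2-TZVP: the reaction energy shifts by -2.9 kcal/mol. Within the class, over 232 counted steps, the shift has its median at -1.5 kcal/mol; -2.9 kcal/mol to -0.2 kcal/mol holds eight of ten; this step is among those counted and lies at the lower end of that span. As to a further step of the class, the estimate of the reaction energy at ωB97M-V/def2-TZVP is the value at B3LYP-D3(BJ)/def2-SVP less 1.5 kcal/mol; the margin is 1.4 kcal/mol, as far as that span reaches from the median; it is the shift's spread that the margin measures: how near either level comes to the true value is another matter. On this step: -31.5 kcal/mol less 1.5 kcal/mol gives -33.0 kcal/mol; at ωB97M-V/def2-TZVP the calculation gives -34.4 kcal/mol; the difference, 1.4 kcal/mol, is inside the margin.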